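Which groups sit on the reacting atoms of `O=[CH:8][NH:5]CCO>>[H][H].O=[C:8]=[N:5]CCO`? C8 is the carbon of a formyl group: it bears an oxygen by a double bond, the hydrogen H8, and N5. N5 bears C8, the hydrogen H5 and a hydroxyethyl chain, two methylene groups that end in a hydroxyl group. The reactant `O=[CH:8][NH:5]CCO` is a formamide with one substituent on nitrogen, and the two bonded atoms C8 and N5 each carry one hydrogen.

A class means here the same pattern of bonds that form, break or change their order, between the same elements; its members are steps of two public data sets, computed anew.

Which bonds change? Two bonds break, C8-H8 and N5-H5. One bond forms, H5-H8, and it joins the two hydrogens into dihydrogen, `[H][H]`. N5-C8 rises to a double bond.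

Does anything else take part? The reaction as drawn has one molecule on the left and two on the right, with no second reactant and no catalyst. The hydroxyl oxygen stands two carbons away from N5, and its bond to hydrogen is drawn the same on both sides. The carbon-oxygen double bond on C8 is also drawn the same on both sides.

Which atoms make up the transition state's ring? The reacting atoms H8, C8, N5 and H5 form a ring of four atoms at the saddle point.

What is new in the product `O=[C:8]=[N:5]CCO`? It is an isocyanate, with a new double bond between C8 and N5. C8 now bears two double bonds, one to oxygen and one to N5, and has lost its hydrogen. N5 now bears C8 and the chain.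

Barriers from the minimum at the reactant end of the path, in electronic energy, in the gas phase, on geometries optimised at B3LYP-D3(BJ)/def2-SVP.

Between B3LYP/def2-SVP and B3LYP-D3(BJ)/def2-SVP this step's barrier moves by -0.3 kcal/mol: from 84.8 kcal/mol to 84.5 kcal/mol.

Eight of ten of the 52 steps of its class computed alike show a move between -0.8 kcal/mol and -0.1 kcal/mol, with a median of -0.4 kcal/mol: this step lies inside that span.

A small median move, -0.4 kcal/mol: what counts on a next step of this class computed alike is the allowance, 0.4 kcal/mol around the barrier at B3LYP/def2-SVP with the median added: it held in eight of ten or more of these steps.

This step's own sum, 84.4 kcal/mol, misses its barrier at B3LYP-D3(BJ)/def2-SVP by 0.1 kcal/mol: within the allowance; taken as it is, the barrier at B3LYP/def2-SVP misses that at B3LYP-D3(BJ)/def2-SVP by 0.3 kcal/mol; this step is itself among the 52 steps counted.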